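`c1cncc([C:4]2(c3cccnc3)[N:9]=[N:3][CH2:1][S:7]2)c1`

The bonds C1-N3 and N9-C4 have to break in `c1cncc([C:4]2(c3cccnc3)[N:9]=[N:3][CH2:1][S:7]2)c1>>c1cncc([C-:4](c2cccnc2)[S+:7]=[CH2:1])c1.[N:9]#[N:3]`. As drawn, from left to right, this step is a loss of dinitrogen from a 2,5-dihydro-1,3,4-thiadiazole to a reactive thiocarbonyl ylide, which goes on to a thiirane in the Barton-Kellogg olefination. The left side is a single molecule, `c1cncc([C:4]2(c3cccnc3)[N:9]=[N:3][CH2:1][S:7]2)c1`, built on a five-membered ring of two adjacent nitrogens, one sulfur and two carbons. Inside that ring, N3 and N9 share a double bond, N3 is also joined to C1, and N9 is also joined to C4. S7 links C1 and C4 and completes the ring. C1 is a methylene carbon with two hydrogens. C4 carries no hydrogen; its two positions outside the ring hold two identical pyridine rings, each attached through a ring carbon separated from the ring nitrogen by one further carbon. The right side has two molecules. One is `[N:9]#[N:3]`, dinitrogen, made up of N3 and N9. The other is `c1cncc([C-:4](c2cccnc2)[S+:7]=[CH2:1])c1`, an open chain running from C4 through S7 to C1. On the product side, C1-S7 rises to a double bond and N3-N9 rises to a triple bond. Each of these two atom pairs was already joined in the ring, and the drawing shows no pair of atoms joined for the first time. C4 now has three neighbours, S7 and the two pyridine rings, and bears a formal negative charge. S7 bears a formal positive charge, and C1 is the methylene end of the chain. Only the level of the energy changes: the geometries are those of B3LYP-D3(BJ)/def2-SVP; each reaction energy is taken between the separate, relaxed molecules of the two sides; electronic energies in the gas phase are used throughout. This step's reaction energy reads 2.4 kcal/mol at B3LYP-D3(BJ)/def2-SVP and -7.3 kcal/mol at B3LYP-D3(BJ)/def2-TZVP: the reaction energy shifts by -9.7 kcal/mol; so the reaction energy changes sign with the level. Among the 31 steps counted for this class, the shift has its median at -9.8 kcal/mol; -10.9 kcal/mol to -8.9 kcal/mol holds eight of ten; among those counted, this step lies inside that span. Given a further step of the class, its reaction energy at B3LYP-D3(BJ)/def2-SVP less 9.8 kcal/mol stands for the one at B3LYP-D3(BJ)/def2-TZVP; the margin is 1.1 kcal/mol, as far as that span reaches from the median; what the margin covers is the shift's spread among the counted steps, not the error of either level. On this step: 2.4 kcal/mol less 9.8 kcal/mol gives -7.4 kcal/mol; the calculation at B3LYP-D3(BJ)/def2-TZVP has -7.3 kcal/mol, a gap of 0.1 kcal/mol, inside the margin.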